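What can be read off the drawing before any energy is known? In the reactant `CC(=O)[C@@H:9]([CH:1]=[CH2:3])[O:5][C:8](C)=[CH2:6]`, C9 carries three things: an acetyl group, the vinyl group made of C1 and C3, and the ether oxygen O5. O5 leads on to C8, which bears a methyl group and the methylene end C6. The product `CC(=O)/[CH:9]=[CH:1]\[CH2:3][CH2:6][C:8](C)=[O:5]` tells which bonds must change. C6-C3 forms and O5-C9 breaks. C8-O5 rises to a double bond and C9-C1 rises to a double bond, while C6-C8 drops to a single bond and C1-C3 drops to a single bond. The reacting atoms form a ring of six at the transition state, in the boat shape, with the carbonyl of the acetyl group on C9 turned s-cis to the forming C9-C1 double bond.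

How high should the climb be, judged from the structures alone? The forecaster reasoned that C9 takes on some cationic character as it parts from oxygen. It thought that an acetyl group gives no help there, so the barrier should be pushed upward against a plain ether. The forecaster argued that a boat would suffer eclipsing along the two changing bonds and should lie above the chair. As to the reaction energy, the forecaster expected a product well below the reactant, because a new carbonyl group would replace an enol ether and the existing carbonyl would be conjugated. It reasoned that the cis alkene should take back some of that gain.

Before any value can be weighed, one has to know what is being counted: unless something else is named, an energy here is an electronic energy at ωB97M-V/def2-TZVP on geometries from B3LYP-D3(BJ)/def2-SVP in the gas phase, and a barrier is counted from the reactant at its lowest located minimum. The saddle point then stands at a 34.3 kcal/mol barrier in electronic energy above the reactant at its lowest located minimum at ωB97M-V/def2-TZVP//B3LYP-D3(BJ)/def2-SVP in the gas phase. On the height of the climb, the blind forecast of 32.0 kcal/mol for the barrier in electronic energy above the reactant at its lowest located minimum at ωB97M-V/def2-TZVP//B3LYP-D3(BJ)/def2-SVP in the gas phase lies 2.3 kcal/mol under the calculated value. The blind forecast of -21.0 kcal/mol for the reaction energy in electronic energy between the separate, relaxed molecules of the two sides at ωB97M-V/def2-TZVP//B3LYP-D3(BJ)/def2-SVP in the gas phase lies 0.1 kcal/mol under the calculated value and counts as a hit.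

Does that barrier belong to the saddle point, or to the method that evaluated it? Here the geometries stay fixed: with the saddle point and the minima on both sides kept as optimised at B3LYP-D3(BJ)/def2-SVP, the barrier in electronic energy above the reactant at its lowest located minimum in the gas phase comes to 25.8 kcal/mol at B3LYP-D3(BJ)/def2-SVP, 26.9 kcal/mol at B3LYP/6-31G(d), 25.6 kcal/mol at B3LYP-D3(BJ)/def2-TZVP, 35.7 kcal/mol at M06-2X/def2-TZVP and 34.3 kcal/mol at ωB97M-V/def2-TZVP. Each can be set against the geometry's own level. For the basis set alone, in electronic energy in the gas phase, the change from B3LYP-D3(BJ)/def2-SVP to B3LYP-D3(BJ)/def2-TZVP//B3LYP-D3(BJ)/def2-SVP moves the barrier, counted from the reactant at its lowest located minimum, by 0.2 kcal/mol, which counts as about the same. Next, in electronic energy in the gas phase, the change from B3LYP-D3(BJ)/def2-SVP to B3LYP/6-31G(d)//B3LYP-D3(BJ)/def2-SVP raises the barrier, counted from the reactant at its lowest located minimum, by 1.1 kcal/mol. With another functional, in electronic energy in the gas phase, the change from B3LYP-D3(BJ)/def2-SVP to M06-2X/def2-TZVP//B3LYP-D3(BJ)/def2-SVP raises the barrier, counted from the reactant at its lowest located minimum, by 9.9 kcal/mol.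

What does a surrounding medium do? For toluene, going from the gas phase to the SMD (solvation model based on density) continuum model of toluene at B3LYP-D3(BJ)/def2-SVP, in electronic energy, moves the barrier, counted from the reactant at its lowest located minimum, by 0.5 kcal/mol, which counts as about the same. For acetonitrile, going from the gas phase to the SMD (solvation model based on density) continuum model of acetonitrile at B3LYP-D3(BJ)/def2-SVP, in electronic energy, moves the barrier, counted from the reactant at its lowest located minimum, by 0.9 kcal/mol, which counts as about the same.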